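How high is the barrier of this step, when one saddle point can be quoted as several different numbers?

Start with the drawing: `COC(=O)[CH:6]=[N+:5]=[N-:7].C[C:9]#[C:1]C1CCC1>>COC(=O)[C@@H:6]1[N:5]=[N:7][C:9](C)=[C:1]1C1CCC1`. C6 carries the ester group and one hydrogen, and N5 sits between C6 and the terminal N7. In the other partner, C9 carries a methyl group and C1 carries a cyclobutyl group, and these two carbons are joined by a triple bond. As drawn, from left to right, this step is a 1,3-dipolar cycloaddition of a diazo compound to an alkyne. The new bonds are C6-C1 and N7-C9. The product holds a five-membered ring.

Before any numbers, consider what a forecaster made of these structures. One would expect the ester group to draw electron density away from C6 and slow attack on the alkyne. The forecaster reasoned that the methyl and cyclobutyl groups should make the alkyne a somewhat better partner, but it also expected them to get in the way. The forecaster judged that these effects should set the height of the barrier. The forecaster reasoned that two pi bonds should be traded for two sigma bonds, and it expected this to release energy. The forecaster judged that the neighbouring substituents on the product ring would hold that release back.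

Now the number itself. Unless something else is named, an energy here is an electronic energy at ωB97M-V/def2-TZVP on geometries from B3LYP-D3(BJ)/def2-SVP in the gas phase and a barrier is counted from the separated molecules. In the calculation the step faces a 20.0 kcal/mol barrier in electronic energy above the separated molecules at ωB97M-V/def2-TZVP//B3LYP-D3(BJ)/def2-SVP in the gas phase. The blind forecast of 22.0 kcal/mol for the barrier in electronic energy above the separated molecules at ωB97M-V/def2-TZVP//B3LYP-D3(BJ)/def2-SVP in the gas phase was 2.0 kcal/mol too high, which counts as a hit.

Keep the same saddle point and change the kind of energy. Next in line comes a 21.0 kcal/mol barrier in electronic energy with zero-point energy above the separated molecules at ωB97M-V/def2-TZVP//B3LYP-D3(BJ)/def2-SVP in the gas phase. Then comes a 20.5 kcal/mol barrier in enthalpy above the separated molecules at ωB97M-V/def2-TZVP//B3LYP-D3(BJ)/def2-SVP in the gas phase. Free energy is the next kind, and the harmonic treatment gives a 34.7 kcal/mol barrier in free energy (harmonic, 1 atm) above the separated molecules at ωB97M-V/def2-TZVP//B3LYP-D3(BJ)/def2-SVP in the gas phase. Treating the low modes separately gives a 35.1 kcal/mol barrier in free energy (low modes after Grimme, 1 atm) above the separated molecules at ωB97M-V/def2-TZVP//B3LYP-D3(BJ)/def2-SVP in the gas phase. The standard state for dissolved molecules is the fixed reference concentration at which the free energy of each one is counted. On that footing the harmonic treatment gives a 32.8 kcal/mol barrier in free energy (harmonic, 1 M) above the separated molecules at ωB97M-V/def2-TZVP//B3LYP-D3(BJ)/def2-SVP in the gas phase. The low-mode treatment then gives a 33.2 kcal/mol barrier in free energy (low modes after Grimme, 1 M) above the separated molecules at ωB97M-V/def2-TZVP//B3LYP-D3(BJ)/def2-SVP in the gas phase.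

Now keep the geometries and change the level. The barrier in electronic energy above the separated molecules in the gas phase, always with the saddle point and the minima on both sides as optimised at B3LYP-D3(BJ)/def2-SVP, comes to 15.5 kcal/mol at B3LYP-D3(BJ)/def2-SVP, 19.9 kcal/mol at M06-2X/6-311+G(d,p), 15.3 kcal/mol at PBE0-D3(BJ)/def2-SVP, 22.6 kcal/mol at ωB97X-D/def2-TZVP and 20.0 kcal/mol at ωB97M-V/def2-TZVP. Take the shifts in turn. Going from B3LYP-D3(BJ)/def2-SVP to M06-2X/6-311+G(d,p)//B3LYP-D3(BJ)/def2-SVP, in electronic energy in the gas phase, raises the barrier, counted from the separated molecules, by 4.4 kcal/mol. Next, going from B3LYP-D3(BJ)/def2-SVP to ωB97X-D/def2-TZVP//B3LYP-D3(BJ)/def2-SVP, in electronic energy in the gas phase, raises the barrier, counted from the separated molecules, by 7.1 kcal/mol. Finally, going from B3LYP-D3(BJ)/def2-SVP to PBE0-D3(BJ)/def2-SVP//B3LYP-D3(BJ)/def2-SVP, in electronic energy in the gas phase, moves the barrier, counted from the separated molecules, by 0.2 kcal/mol: the two values count as about the same.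

That leaves the place where the step leads. The path closes on a reaction energy that comes to -41.6 kcal/mol in electronic energy between the minima at the two ends of the path at ωB97M-V/def2-TZVP//B3LYP-D3(BJ)/def2-SVP in the gas phase. The optimising level reaches a reaction energy that comes to -35.8 kcal/mol in electronic energy between the minima at the two ends of the path at B3LYP-D3(BJ)/def2-SVP in the gas phase. The separated sides show a reaction energy that comes to -48.6 kcal/mol in electronic energy between the separate, relaxed molecules of the two sides at ωB97M-V/def2-TZVP//B3LYP-D3(BJ)/def2-SVP in the gas phase. The blind forecast of -46.0 kcal/mol for the reaction energy in electronic energy between the separate, relaxed molecules of the two sides at ωB97M-V/def2-TZVP//B3LYP-D3(BJ)/def2-SVP in the gas phase was 2.6 kcal/mol too high.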